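Take the drawing in front of you: `C/C=C(C(F)(F)F)/[CH:7]=[CH:8]\[CH:3]=[CH:2]/[CH3:9]>>C/C=C(\C(F)(F)F)[CH2:7]/[CH:8]=[CH:3]\[CH:2]=[CH2:9]`. What sits on the reacting atoms? C9 is the methyl carbon at one end of the chain, and it is bonded to C2. C7 stands at the other end. Its neighbours are C8 and the alkene carbon that bears the trifluoromethyl group. That alkene carbon is double-bonded to a carbon with a methyl group.

Now follow the atoms. The C9-H9 bond breaks and the new H9-C7 bond forms. Along the chain, C9-C2 rises to a double bond and C3-C8 rises to a double bond. C2-C3 and C8-C7 each drop to a single bond.

The step drawn here, read from left to right, is a [1,5]-sigmatropic hydrogen shift.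

What should the climb cost? The forecaster pictured H9 bridging C9 and C7 in one cyclic transition structure. It reasoned that the partial bonds to H9 would be long and weak. It argued that the alkene on C7 should spread the small negative charge building there. It expected the extended conjugation to ease the reorganization and lower the barrier slightly.

And the end of the step? The forecaster reasoned that the product would lose one unit of conjugation, with the saturated C7 insulating the trifluoromethyl alkene. It reasoned that turning an internal double bond into a terminal one would cost energy as well. You would therefore expect the product to lie uphill.

To fix the ground, energies are given in electronic energy at ωB97M-V/def2-TZVP//B3LYP-D3(BJ)/def2-SVP in the gas phase, unless something else is named, and a barrier is counted from the reactant at its lowest located minimum.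

So how high is the climb? The calculation gives a barrier of 40.2 kcal/mol in electronic energy above the reactant at its lowest located minimum at ωB97M-V/def2-TZVP//B3LYP-D3(BJ)/def2-SVP in the gas phase. The blind forecast of 36.0 kcal/mol for the barrier in electronic energy above the reactant at its lowest located minimum at ωB97M-V/def2-TZVP//B3LYP-D3(BJ)/def2-SVP in the gas phase lies 4.2 kcal/mol under the calculated value.

Where else can the count start? The path has a minimum at its reactant end, and that is a starting point of its own. Counted from there, you get a barrier of 38.6 kcal/mol in electronic energy above the minimum at the reactant end of the path at ωB97M-V/def2-TZVP//B3LYP-D3(BJ)/def2-SVP in the gas phase.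

Now keep the geometries and change the method. The barrier in electronic energy above the reactant at its lowest located minimum in the gas phase, always with the saddle point and the minima on both sides as optimised at B3LYP-D3(BJ)/def2-SVP, comes to 37.3 kcal/mol at B3LYP-D3(BJ)/def2-SVP, 39.9 kcal/mol at M06-2X/6-311+G(d,p), 40.0 kcal/mol at ωB97X-D/6-311+G(d,p) and 40.2 kcal/mol at ωB97M-V/def2-TZVP. Take the shifts one method at a time. Going from B3LYP-D3(BJ)/def2-SVP to M06-2X/6-311+G(d,p)//B3LYP-D3(BJ)/def2-SVP, in electronic energy in the gas phase, raises the barrier, counted from the reactant at its lowest located minimum, by 2.6 kcal/mol. With the other method, going from B3LYP-D3(BJ)/def2-SVP to ωB97X-D/6-311+G(d,p)//B3LYP-D3(BJ)/def2-SVP, in electronic energy in the gas phase, raises the barrier, counted from the reactant at its lowest located minimum, by 2.7 kcal/mol.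

What happens when you surround the molecule with a continuum? Begin with one solvent and one model: going from the gas phase to a conductor-like polarizable continuum model of toluene at B3LYP-D3(BJ)/def2-SVP, in electronic energy, moves the barrier, counted from the reactant at its lowest located minimum, by 0.3 kcal/mol, which counts as about the same. Switch the model, and going from the gas phase to the SMD (solvation model based on density) continuum model of toluene at B3LYP-D3(BJ)/def2-SVP, in electronic energy, moves the barrier, counted from the reactant at its lowest located minimum, by 0.5 kcal/mol, which counts as about the same. Switch the solvent, and going from the gas phase to a conductor-like polarizable continuum model of acetonitrile at B3LYP-D3(BJ)/def2-SVP, in electronic energy, moves the barrier, counted from the reactant at its lowest located minimum, by 0.6 kcal/mol, which counts as about the same. Switch the model once again, and going from the gas phase to the SMD (solvation model based on density) continuum model of acetonitrile at B3LYP-D3(BJ)/def2-SVP, in electronic energy, moves the barrier, counted from the reactant at its lowest located minimum, by 0.8 kcal/mol, which counts as about the same.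

Where does the step lead? The path ends with a reaction energy of 2.4 kcal/mol in electronic energy between the minima at the two ends of the path at ωB97M-V/def2-TZVP//B3LYP-D3(BJ)/def2-SVP in the gas phase. The geometry's own method gives a reaction energy of 3.6 kcal/mol in electronic energy between the minima at the two ends of the path at B3LYP-D3(BJ)/def2-SVP in the gas phase. The calculation also holds a reaction energy of 2.3 kcal/mol in electronic energy between the separate, relaxed molecules of the two sides at ωB97M-V/def2-TZVP//B3LYP-D3(BJ)/def2-SVP in the gas phase. The blind forecast of 7.0 kcal/mol for the reaction energy in electronic energy between the separate, relaxed molecules of the two sides at ωB97M-V/def2-TZVP//B3LYP-D3(BJ)/def2-SVP in the gas phase lies 4.7 kcal/mol over the calculated value.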